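Study notes on one step, for when I come back to this. Start at the reactant end, with every bond still as drawn: `Brc1ccc([C:8]#[N+:2][CH2-:3])cc1.C1CC[C:5](=[O:4])C1>>Brc1ccc([C:8]2=[N:2][CH2:3][O:4][C:5]23CCCC3)cc1`.

The step drawn here, read from left to right, is a 1,3-dipolar cycloaddition of a nitrile ylide to a carbonyl group.

On the left stands the ylide partner. A benzene ring carries bromine at one position and, opposite it, C8. C8 is triple-bonded to N2, which wears the formal plus charge, and N2 is singly bonded to C3, a methylene end with the formal minus charge. The other partner is cyclopentanone, a ring of five carbons with the ketone oxygen outside it. In that partner C5 is the carbonyl carbon, and O4 is double-bonded to it.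

Now the right side. Two bonds form: C8-C5 and C3-O4. C5-O4 drops to a single bond. A new ring closes through C8, N2, C3, O4 and C5; walk it in that order and the last atom joins back to C8. C5 stays a member of the old carbon ring too, so it becomes a spiro centre. C8 keeps its aryl group and is drawn double-bonded to N2. The bromine and the remaining ring carbons of both partners are drawn the same on both sides.

Everything still open concerns distances and energies, and I take it in path order. Two housekeeping lines come first. The setting, unless another is named: electronic energy, B3LYP-D3(BJ)/def2-SVP, the gas phase, with a barrier measured from the complex of the two partners. Also, bond orders are Wiberg bond orders in the IAO basis and charges are IAO charges.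

Atoms to watch along the path: C8 with C5, and C3 with O4. The point at 26% of the stretch of the path in which the bonds change has an electronic energy at B3LYP-D3(BJ)/def2-SVP in the gas phase of 11.9 kcal/mol above the complex of the two partners, with 2.39 Å for C8-C5 (bond order 0.17), 2.49 Å for C3-O4 (0.08).

Where does the transition state lie? The transition state is reached at 47% of the stretch of the path in which the bonds change.

How high does the path stand there? The calculation gives a barrier of 15.0 kcal/mol in electronic energy above the complex of the two partners at B3LYP-D3(BJ)/def2-SVP in the gas phase. Beside it comes a barrier of 14.7 kcal/mol in electronic energy above the complex of the two partners at ωB97M-V/def2-TZVP//B3LYP-D3(BJ)/def2-SVP in the gas phase.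

How far have C8-C5 and C3-O4 come at that saddle point? The two forming bonds have made 30% of their change in bond order at the transition state, on average: by that measure (under 40% early, over 60% late) it is early; where it lies on the way, in per cent of the stretch, is another measure. The path runs in one stage.

Next stop on the path, the same two pairs: C8 with C5, C3 with O4. The point at 50% of the stretch of the path in which the bonds change has an electronic energy at B3LYP-D3(BJ)/def2-SVP in the gas phase of 14.8 kcal/mol above the complex of the two partners, with 2.13 Å for C8-C5 (bond order 0.41), 2.18 Å for C3-O4 (0.26).

From the point at 50% of that stretch the energy has 56.5 kcal/mol yet to fall to the minimum at the product end of the path. The calculation finds a reaction energy of -41.7 kcal/mol in electronic energy between the minima at the two ends of the path at B3LYP-D3(BJ)/def2-SVP in the gas phase. This step's reaction energy is better taken from ωB97M-V/def2-TZVP, which on the same geometries gives -49.7 kcal/mol.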